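In `CCC[C:4]#[N+:9][CH-:6]/[CH:7]=[N:1]/C>>CCC[c:4]1[n:9][cH:6][cH:7][n:1]1C`, C4-N1 is the one bond to be made, and no bond is to be broken. As drawn, from left to right, this step is a ring closure of a C-imidoyl nitrile ylide to an imidazole. The reactant is an open chain. C4 carries a propyl group and is triple-bonded to N9, which bears a formal positive charge. N9 is joined to C6, a carbon with one hydrogen and a formal negative charge. C6 is joined to C7, a carbon with one hydrogen that is double-bonded to N1, and N1 carries a methyl group. As drawn, C4-N9 drops to a double bond, C6-C7 rises to a double bond, and C7-N1 drops to a single bond. The product is a five-membered ring of C4, N9, C6, C7 and N1, with no formal charge on any atom. A barrier is counted from the reactant at its lowest located minimum; the level is B3LYP-D3(BJ)/def2-SVP throughout, and the kind of energy is electronic; no structure was relaxed in a solvent model: each such model acts on the gas-phase geometries as they are. In the gas phase this step's barrier is 3.6 kcal/mol; in a conductor-like polarizable continuum model of toluene it is 4.0 kcal/mol: a change of +0.4 kcal/mol. Across the 64 steps counted in this class, the median shift of the barrier is +0.5 kcal/mol; eight of ten lie between +0.2 kcal/mol and +0.8 kcal/mol; this step is one of the counted; it lies within that span. For a further step that belongs to this class, its barrier in the gas phase plus 0.5 kcal/mol stands for the one in the conductor-like model of toluene, in most cases within 0.3 kcal/mol, the farthest that the span runs from its median; that margin is on the change of medium alone; more than half of the median shift is margin here (0.3 kcal/mol of 0.5 kcal/mol): the direction carries to a further step, the size much less so. Taking this step as the case, 3.6 kcal/mol plus 0.5 kcal/mol is 4.1 kcal/mol; computed in the conductor-like model of toluene, the barrier is 4.0 kcal/mol, a distance of 0.1 kcal/mol, inside the margin; the barrier in the gas phase, left as it is, lies 0.4 kcal/mol from the value computed in the conductor-like model of toluene.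

How often such an estimate holds was counted on some computed cases of the class; for further cases it may hold less often.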